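`Fc1cccc([C@@H:4]([CH:3]=[CH2:5])[O:6][C:2](C(Cl)(Cl)Cl)=[NH:7])c1`

A fluorophenyl ring on C4 and a trichloromethyl group on C2 are the groups that stand on the reacting atoms in `Fc1cccc([C@@H:4]([CH:3]=[CH2:5])[O:6][C:2](C(Cl)(Cl)Cl)=[NH:7])c1>>Fc1cccc(/[CH:4]=[CH:3]\[CH2:5][NH:7][C:2](C(Cl)(Cl)Cl)=[O:6])c1`.

As drawn, from left to right, this step is a [3,3]-sigmatropic rearrangement of an allylic imidate to an amide (the Overman type).

What joins the reacting atoms in the reactant? C2 carries O6 by a single bond and N7 by a double bond, and N7 bears one hydrogen. O6 leads on to C4, a stereocentre that also bears a hydrogen and the vinyl unit made of C3 and C5, with C5 as its methylene end. The fluorine stands meta to the ring carbon that is bonded to C4.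

Which bonds are made and lost? N7-C5 forms, a new bond between the imine nitrogen and the methylene end. O6-C4 breaks.

Which drawn bonds change their order? C2-O6 rises to a double bond and N7-C2 drops to a single bond. C4-C3 rises to a double bond and C3-C5 drops to a single bond.

What does the product look like? It is an amide, with O6 as the carbonyl oxygen on C2. C5 is now a methylene group between N7 and C3. C4 is no longer a stereocentre: it is an alkene carbon, and the fluorophenyl ring and C5 stand cis across the new double bond as drawn.

All barriers rest on electronic energies from B3LYP-D3(BJ)/def2-SVP; the zero of every barrier is the reactant at its lowest located minimum; no structure was relaxed in a solvent model: each such model acts on the gas-phase geometries as they are. The barrier of this step is 28.7 kcal/mol in the gas phase, 27.5 kcal/mol in a conductor-like polarizable continuum model of toluene, a shift of -1.2 kcal/mol with the change of medium. Across the 395 steps counted in this class, the shift of the barrier has -1.0 kcal/mol as its median and -1.7 kcal/mol to -0.2 kcal/mol as the span of eight in ten; this step belongs to those counted and lies within that span. Should a further step of the class come up, its barrier in the gas phase less 1.0 kcal/mol stands for the one in the conductor-like model of toluene, plus or minus 0.8 kcal/mol (so far does the span reach from its median); the margin is as wide as the shift scatters in the class and says nothing of a model's accuracy; at 0.8 kcal/mol the margin is over half of the median's 1.0 kcal/mol: the rule says which way the barrier shifts rather than how far. This step's barrier by the rule is 28.7 kcal/mol less 1.0 kcal/mol, which is 27.7 kcal/mol; the barrier computed in the conductor-like model of toluene is 27.5 kcal/mol; the gap, 0.2 kcal/mol, lies inside the margin; with nothing taken off the gap would be 1.2 kcal/mol. This step's numbers are for its chair transition state. On the same geometries the more reliable ωB97M-V/def2-TZVP gives this step a gas-phase barrier of 36.2 kcal/mol.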